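`CCOC(=O)/[CH:9]=[CH:3]/[O:6][CH2:4][C:8]#[CH:5]>>CCOC(=O)[C@H:9]([CH:5]=[C:8]=[CH2:4])[CH:3]=[O:6]`

`COC(OC)/[CH:9]=[CH:3]/[O:6][CH2:4][C:8]#[CH:5]>>COC(OC)[C@@H:9]([CH:5]=[C:8]=[CH2:4])[CH:3]=[O:6]`

One class holds both reactions shown: taken from left to right as drawn, either one is a propargyl Claisen-type [3,3]-sigmatropic rearrangement to an allene.

In the ethoxycarbonyl member and the dimethoxymethyl member alike, the left-hand side holds one molecule with the same chain: the alkyne end C5 is triple-bonded to C8, C8 stands on the methylene carbon C4, C4 on the oxygen O6, O6 on the alkene carbon C3, and C3 is double-bonded to C9. The right-hand side of each also holds one molecule. There C9 is a saturated carbon with one hydrogen, and it carries an aldehyde group made of C3 and O6 and an allene chain running from C5 through C8 to a methylene end at C4. C9-C5 is a new bond, and O6-C4 is lost. C3-O6 rises to a double bond, and so does C4-C8. C9-C3 drops to a single bond. C8-C5, triple on the left-hand side, is double on the right-hand side. The one group that is changed stands on C9: an ester group in the ethoxycarbonyl member, and a carbon with one hydrogen and two methoxy groups in the dimethoxymethyl member. On both sides of each reaction this group sits directly on C9, an atom whose bonds change.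

At neither level is a structure relaxed again: reactants and products stand as optimised at B3LYP-D3(BJ)/def2-SVP; one definition serves both members: right-hand side less left-hand side, taken between the reactant and the product, each at its lowest located minimum; neither the kind of energy nor the medium changes: each number is an electronic reaction energy in the gas phase; lower means more negative or less positive, and a lower member is named only where the two differ by more than 1.0 kcal/mol.

The reaction energies at B3LYP-D3(BJ)/def2-SVP are -15.9 kcal/mol (the ethoxycarbonyl member) and -25.3 kcal/mol (the dimethoxymethyl member), so that the dimethoxymethyl member lies 9.4 kcal/mol lower.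

At ωB97M-V/def2-TZVP, -15.7 kcal/mol is computed as the reaction energy of the ethoxycarbonyl member, -23.1 kcal/mol as that of the dimethoxymethyl member; the dimethoxymethyl member's reaction energy is the lower of the two, by 7.4 kcal/mol.

The dimethoxymethyl member's reaction energy less the ethoxycarbonyl member's equals the energy of an exchange on paper, in which the dimethoxymethyl member's reaction runs forwards and the ethoxycarbonyl member's backwards.

As the level changes, the ethoxycarbonyl member's reaction energy shifts by +0.2 kcal/mol, the dimethoxymethyl member's by +2.2 kcal/mol; with its sign, the difference is -9.4 kcal/mol before and -7.4 kcal/mol after the change, 2.0 kcal/mol apart.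

In this class, where 79 pairs of 54 reactions are counted, one reaction energy shifts by 0.8 kcal/mol and a pair's difference by 0.7 kcal/mol (median sizes); in eight pairs out of ten the difference changes by 1.4 kcal/mol at most; ranking is possible at B3LYP-D3(BJ)/def2-SVP for 69 pairs: at ωB97M-V/def2-TZVP the ranking comes out the same in 65, opposite in none, too close to call in 4; this pair was itself counted.

On a further pair from this class, the difference at B3LYP-D3(BJ)/def2-SVP is kept as the estimate at ωB97M-V/def2-TZVP, with 1.4 kcal/mol either way covering eight cases out of ten; the ranking is kept in 65 of 69 ranked pairs; single reaction energies are shifted more, but less than twice as much: 0.8 kcal/mol against 0.7 kcal/mol in the median; the 1.4 kcal/mol reflects how the differences scatter, not how accurate either level is.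

This pair's own difference changes by 2.0 kcal/mol between the two settings, outside the rule's 1.4 kcal/mol; the dimethoxymethyl member stays the lower member, at B3LYP-D3(BJ)/def2-SVP and at ωB97M-V/def2-TZVP.

How often such an estimate holds was counted on some computed cases of the class; for further cases it may hold less often.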